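I start at the reactant end of the path, with the two partners as drawn. The step on my page is `C[C:7]#[N+:4][N-:1]c1ccc([N+](=O)[O-])cc1.FC(F)(F)[N:9]=[CH2:6]>>C[C:7]1=[N:4][N:1](c2ccc([N+](=O)[O-])cc2)[CH2:6][N:9]1C(F)(F)F`. As drawn, from left to right, this step is a 1,3-dipolar cycloaddition of a nitrile imine to an imine.

I read the structures atom by atom. One reactant is `C[C:7]#[N+:4][N-:1]c1ccc([N+](=O)[O-])cc1`. A methyl group sits on C7. C7 is triple-bonded to N4, and N4 carries the formal positive charge. N4 is joined to N1, and N1 carries the formal negative charge. N1 also bears a benzene ring, and that ring holds a nitro group. The other reactant is `FC(F)(F)[N:9]=[CH2:6]`. C6 is a methylene end, double-bonded to N9. N9 bears the trifluoromethyl group.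

Now the right side of the arrow. The product as drawn has a new five-membered ring. I walk round it: C7, N4, N1, C6, N9, and back to C7. The methyl group stays on C7. The benzene ring stays on N1. The trifluoromethyl group stays on N9. So two bonds must form: C7-N9 and N1-C6. As drawn, N9-C6 drops to a single bond. C7-N4 is drawn triple on the left and double on the right. Nothing breaks in the drawing. That settles my map of the bonds, and I move on to the numbers.

For everything ahead, energies are given in electronic energy at B3LYP-D3(BJ)/def2-SVP in the gas phase and a barrier is counted from the complex of the two partners, unless something else is named. Bond orders are Wiberg bond orders in the IAO basis.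

I watch two pairs of atoms along the path: C7 with N9, and N1 with C6. 24% into the stretch of the path in which the bonds change, the electronic energy at B3LYP-D3(BJ)/def2-SVP in the gas phase stands at 4.7 kcal/mol above the complex of the two partners; C7-N9 is 2.51 Å long (bond order 0.08), N1-C6 is 2.35 Å long (0.17).

Where does the transition state lie? The transition state comes at 39% of the stretch of the path in which the bonds change.

How high is that saddle point? The calculation finds a 6.0 kcal/mol barrier in electronic energy above the complex of the two partners at B3LYP-D3(BJ)/def2-SVP in the gas phase. Right beside it stands a 6.6 kcal/mol barrier in electronic energy above the complex of the two partners at ωB97M-V/def2-TZVP//B3LYP-D3(BJ)/def2-SVP in the gas phase.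

Is the transition state early or late? Early or late is judged here by the bond orders: on average the two forming bonds have come 24% of their way at the transition state (early under 40%, late over 60%), which makes it early; the place on the way, in per cent of the stretch, is a second measure.

Next I return to C7 and N9, and to N1 and C6. 50% into the stretch of the path in which the bonds change, the electronic energy at B3LYP-D3(BJ)/def2-SVP in the gas phase stands at 4.5 kcal/mol above the complex of the two partners; C7-N9 is 2.10 Å long (bond order 0.37), N1-C6 is 2.08 Å long (0.42).

At 50% of that stretch the path is not yet at its end: the energy there lies 57.1 kcal/mol above the minimum at the product end of the path. The calculation gives a reaction energy of -52.6 kcal/mol in electronic energy between the minima at the two ends of the path at B3LYP-D3(BJ)/def2-SVP in the gas phase.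

Do the two new bonds change together or one after the other? Along the path N1-C6 and C7-N9 change together.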